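How high is the barrier of this step, and how far does the number differ from one level of theory to another?

Start with the groups around the reacting atoms, as drawn in `Clc1cccc([C:3]#[CH:4])c1.C[B:9](Cl)[Cl:2]>>C[B:9](Cl)/[C:3](c1cccc(Cl)c1)=[CH:4]\[Cl:2]`. On the left, C3 of the triple bond carries the chlorophenyl ring and C4 carries a single hydrogen. B9 carries a methyl group and two chlorines, and one of these chlorines is Cl2.

The step drawn here, read from left to right, is a haloboration of an alkyne, boron and the halogen adding to one side over four centres.

On the right of the arrow, C3-B9 is a new bond, C4-Cl2 is a new bond, and B9-Cl2 is lost. C3-C4, drawn triple on the left, is drawn double on the right. The methyl group and the second chlorine stay on B9, and the ring stays on C3.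

The saddle point and the minima on both sides were optimised at B3LYP-D3(BJ)/def2-SVP in gas phase. Every other level is a single point on those same structures. So there are three things to ask. How high is the saddle point? What does each of the other levels give for it? And what lies between the two ends of the step?

What follows is electronic energy at B3LYP-D3(BJ)/def2-SVP in the gas phase, with each barrier counted from the separated molecules, wherever nothing else is named.

On its way across, the step meets a barrier of 17.1 kcal/mol above the separated molecules, in electronic energy at B3LYP-D3(BJ)/def2-SVP in the gas phase. A first single point on these structures yields a barrier of 25.3 kcal/mol above the separated molecules, in electronic energy at B3LYP/6-31G(d)//B3LYP-D3(BJ)/def2-SVP in the gas phase. Another basis set with B3LYP gives a barrier of 26.0 kcal/mol above the separated molecules, in electronic energy at B3LYP/def2-SVP//B3LYP-D3(BJ)/def2-SVP in the gas phase. Turning to a different functional, the calculation arrives at a barrier of 22.9 kcal/mol above the separated molecules, in electronic energy at M06-2X/def2-TZVP//B3LYP-D3(BJ)/def2-SVP in the gas phase. The remaining single point has a barrier of 20.6 kcal/mol above the separated molecules, in electronic energy at ωB97M-V/def2-TZVP//B3LYP-D3(BJ)/def2-SVP in the gas phase.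

Now the two ends of the step, taken in the same sequence. The optimised structures themselves give a reaction energy that comes to -15.5 kcal/mol between the separate, relaxed molecules of the two sides, in electronic energy at B3LYP-D3(BJ)/def2-SVP in the gas phase. The first single point yields a reaction energy that comes to -9.3 kcal/mol between the separate, relaxed molecules of the two sides, in electronic energy at B3LYP/6-31G(d)//B3LYP-D3(BJ)/def2-SVP in the gas phase. With the other basis set there is a reaction energy that comes to -7.9 kcal/mol between the separate, relaxed molecules of the two sides, in electronic energy at B3LYP/def2-SVP//B3LYP-D3(BJ)/def2-SVP in the gas phase. The next functional brings a reaction energy that comes to -11.1 kcal/mol between the separate, relaxed molecules of the two sides, in electronic energy at M06-2X/def2-TZVP//B3LYP-D3(BJ)/def2-SVP in the gas phase. The remaining single point has a reaction energy that comes to -12.5 kcal/mol between the separate, relaxed molecules of the two sides, in electronic energy at ωB97M-V/def2-TZVP//B3LYP-D3(BJ)/def2-SVP in the gas phase.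

How far does each barrier lie from the one at the level of the geometry? Take the same sequence again. From B3LYP-D3(BJ)/def2-SVP to B3LYP/6-31G(d)//B3LYP-D3(BJ)/def2-SVP the barrier, counted from the separated molecules, rises by 8.2 kcal/mol; both barriers are in electronic energy in the gas phase. The dispersion term has a number of its own: at B3LYP-D3(BJ)/def2-SVP, in electronic energy, the D3(BJ) dispersion term lowers the barrier, counted from the separated molecules, by 8.9 kcal/mol. Next comes the first of the two other functionals: from B3LYP-D3(BJ)/def2-SVP to M06-2X/def2-TZVP//B3LYP-D3(BJ)/def2-SVP the barrier, counted from the separated molecules, rises by 5.8 kcal/mol; both barriers are in electronic energy in the gas phase. For the second of them, from B3LYP-D3(BJ)/def2-SVP to ωB97M-V/def2-TZVP//B3LYP-D3(BJ)/def2-SVP the barrier, counted from the separated molecules, rises by 3.5 kcal/mol; both barriers are in electronic energy in the gas phase.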